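Two bonds have to be made in `C[Si](C)(C)[C:5](=[O:2])[CH:10]=[C:6]=[O:4].CO[C:9]#[CH:1]>>CO[c:9]1[c:6](=[O:4])[cH:10][c:5]([Si](C)(C)C)[o:2][cH:1]1`: O2-C1 and C6-C9. The step drawn here, read from left to right, is a [4+2] cycloaddition of an alpha-oxoketene with an alkyne to a 4H-pyran-4-one. One molecule is built on a chain of three carbons, C5, C10 and C6. C5 carries a trimethylsilyl group and is double-bonded to O2, the oxygen of a ketone. C10 bears one hydrogen and is double-bonded to C6, and C6 is in turn double-bonded to O4, giving the ketene end of the chain. The other molecule is an alkyne: C9 carries a methoxy group through its oxygen, and C1, the terminal carbon, bears one hydrogen. The ketone oxygen O2 bonds to the terminal carbon C1, and the ketene carbon C6 bonds to the methoxy-bearing carbon C9. C5-C10 rises to a double bond, while O2-C5 and C10-C6 each drop to a single bond. C1-C9, a triple bond in the alkyne, is a double bond in the product. The product ring has six atoms, running O2, C1, C9, C6, C10, C5 and back to O2. Each barrier stands above the separated molecules; all barriers rest on electronic energies from B3LYP-D3(BJ)/def2-SVP; the geometries are those optimised in the gas phase, and a solvent model enters by single-point energies on them. This step's barrier is 16.6 kcal/mol in the gas phase and 19.5 kcal/mol in a conductor-like polarizable continuum model of acetonitrile; that makes a shift of +2.9 kcal/mol. Across the 277 steps counted in this class, the median of the shifts is +2.6 kcal/mol, and +1.4 kcal/mol to +3.3 kcal/mol is the span of eight in ten; this step belongs to those counted and lies within that span. When a further step of the class is taken up, add 2.6 kcal/mol to the value in the gas phase, and the result estimates that step's barrier in the conductor-like model of acetonitrile, the margin being 1.2 kcal/mol, the span's greatest distance from the median; what the margin covers is the shift's spread among the counted steps, not a model's error. Taking this step as the case, 16.6 kcal/mol plus 2.6 kcal/mol is 19.2 kcal/mol; computed in the conductor-like model of acetonitrile, the barrier is 19.5 kcal/mol; the gap, 0.3 kcal/mol, lies inside the margin; with nothing added the gap would be 2.9 kcal/mol. B3LYP-D3(BJ)/def2-SVP puts this step's gas-phase barrier too low: on the same geometries ωB97M-V/def2-TZVP gives 24.7 kcal/mol.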